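We start with the bonds, so here is the step with its atoms labelled: `c1cc([C@@H:3]2[N:1]=[CH:2][CH2:6]2)co1>>c1cc(/[CH:3]=[N:1]\[CH:2]=[CH2:6])co1`. C6-C3 breaks. N1-C3 rises to a double bond. C6-C2 rises to a double bond. C2-N1 drops to a single bond. No two atoms that are apart in the reactant become newly joined: one bond goes, and three others change their order.

The step drawn here, read from left to right, is a four-electron ring opening of a 1-azetine.

Let us walk round the left-hand structure. The reactant holds a four-membered ring with one nitrogen in it, and a furan ring is attached to that ring as its one substituent. C3 carries the furan ring and one hydrogen, and it is joined to N1 and to C6. N1 is double-bonded to C2. C2 carries one hydrogen and C6 carries two.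

Now the right-hand structure. The four-membered ring is gone, and we have an open chain that runs from C3 through N1 and C2 to C6. C3 is double-bonded to N1, N1 is single-bonded to C2, and C2 is double-bonded to C6, with C6 as a methylene end. The furan ring stays on C3 and is drawn the same on both sides of the arrow. The left side has one double bond among these four atoms and the right side has two.

In how many stages does the path run from the ring to the chain?

The path runs in one stage.

We need two conventions for what comes next. Energies are given in electronic energy at B3LYP-D3(BJ)/def2-SVP in the gas phase, unless something else is named, and a barrier is counted from the minimum at the reactant end of the path. Also, by bond order is meant the Wiberg bond order in the IAO basis.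

Let us watch C6-C3 along the path. 4% into the stretch of the path in which the bonds change, the electronic energy at B3LYP-D3(BJ)/def2-SVP in the gas phase stands at 12.7 kcal/mol above the minimum at the reactant end of the path; C6-C3 is 1.78 Å long (bond order 0.90).

How high is the barrier on the way to breaking C6-C3? The climb comes out as a 33.9 kcal/mol barrier in electronic energy above the minimum at the reactant end of the path at B3LYP-D3(BJ)/def2-SVP in the gas phase. Right beside it stands a 38.6 kcal/mol barrier in electronic energy above the minimum at the reactant end of the path at ωB97M-V/def2-TZVP//B3LYP-D3(BJ)/def2-SVP in the gas phase.

Where does the transition state lie in the stretch that takes C6-C3 apart? The transition state lies at 43% of the stretch of the path in which the bonds change. Judged by how far the bond changes have come, the transition state is central.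

And C6-C3 itself, the one bond that breaks: at which point of the stretch does it reach its midway mark? C6-C3 is half changed at 45% of the stretch of the path in which the bonds change.

Let us read C6-C3 once more. 48% into the stretch of the path in which the bonds change, the electronic energy at B3LYP-D3(BJ)/def2-SVP in the gas phase stands at 33.5 kcal/mol above the minimum at the reactant end of the path; C6-C3 is 2.20 Å long (bond order 0.46).

At 48% of that stretch the path is not yet at its end: the energy there lies 43.5 kcal/mol above the minimum at the product end of the path. The calculation gives a -10.0 kcal/mol reaction energy in electronic energy between the minima at the two ends of the path at B3LYP-D3(BJ)/def2-SVP in the gas phase.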